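Start with what is drawn. The ketene `O=[C:4]=[CH:2]Br` has a central carbon C4, doubly bonded to oxygen on one side and to C2 on the other, and C2 carries the bromine and one hydrogen. The partner `C1CO[CH:9]=[CH:1]C1` is a six-membered ring with one oxygen in it and one double bond, C1-C9. C9 is bonded directly to the ring oxygen. C1 has a methylene group as its other ring neighbour.

Both molecules give up a double bond to make a four-membered ring, and there are two ways to pair the ends. On path 1, written out as `O=[C:4]=[CH:2]Br.C1CO[CH:9]=[CH:1]C1>>O=[C:4]1[C@H:2](Br)[C@@H:9]2OCCC[C@H:1]12`, the new bonds are C4-C1 and C2-C9, and the product is `O=[C:4]1[C@H:1]2CCCO[C@H:9]2[C@H:2]1Br`, with the bromine-bearing carbon joined to the carbon next to the ring oxygen. On path 2 the new bonds are C4-C9 and C2-C1, and the product is `O=[C:4]1[C@@H:2](Br)[C@@H:1]2CCCO[C@H:9]12`, where the carbonyl carbon is attached to the oxygen-bearing carbon. On either path C2-C4 drops to a single bond, and the alkene bond between C1 and C9 drops to a single bond as well.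

From the structures alone, the forecaster reasoned that C4 would be the electrophilic site of the ketene, made more so by the bromine on C2. It reasoned that the ring oxygen would push electron density toward C1 and let C9 carry positive charge. The bond to C4 was expected to form ahead of the other, with positive charge building on the alkene carbon left over. On path 1 that charge would sit on C9, where the neighbouring oxygen should stabilise it. On path 2 it would have to sit on C1, which the forecaster judged to be a plain secondary carbon with no helper beside it. The forecaster expected that path 1 would have the lower barrier, by a clear margin.

For the energies, what follows is electronic energy at ωB97M-V/def2-TZVP on geometries from B3LYP-D3(BJ)/def2-SVP in the gas phase wherever nothing else is named, with each barrier counted from the separated molecules. As to the side of the fork, the blind forecast that path 1 would have the lower barrier holds: the barrier in electronic energy above the separated molecules at ωB97M-V/def2-TZVP//B3LYP-D3(BJ)/def2-SVP in the gas phase on path 1, 8.9 kcal/mol, is lower than that on path 2, 27.8 kcal/mol. The size of the separation is a different matter: the blind forecast of 6.0 kcal/mol for the gap by which path 1 would lie below the other, both barriers taken in electronic energy above the separated molecules at ωB97M-V/def2-TZVP//B3LYP-D3(BJ)/def2-SVP in the gas phase, came out 12.9 kcal/mol too small. In the calculation, the barrier in electronic energy above the separated molecules at ωB97M-V/def2-TZVP//B3LYP-D3(BJ)/def2-SVP in the gas phase of path 2 lies 18.9 kcal/mol above that of path 1, and path 1 is favoured over path 2, of the paths computed.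

The products say something too. On the reaction energies, the reaction energy in electronic energy between the separate, relaxed molecules of the two sides at ωB97M-V/def2-TZVP//B3LYP-D3(BJ)/def2-SVP in the gas phase on path 2, -27.4 kcal/mol, is higher than that on path 1, -29.7 kcal/mol.

Now to the two transition states themselves. A word on the quantities used: the bond orders are of Wiberg's kind, in the IAO basis and the charges are IAO charges, at B3LYP-D3(BJ)/def2-SVP. On path 1, C4-C1 stands at 64% of its change in bond order at the transition state of path 1, while C2-C9 stands at 13% of its change in bond order. The optimised saddle point is placed accordingly: the transition state of path 1 is early. On path 2, C4-C9 stands at 68% of its change in bond order at the transition state of path 2, and C2-C1 stands at 31% of its change in bond order. For this one, the transition state of path 2 is central.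

Next the charges on the two alkene carbons. The saddle point of path 1 has C9 with a charge of 0.18 e at the transition state of path 1 and C1 with a charge of -0.19 e. That of path 2 has C9 with a charge of 0.04 e at the transition state of path 2 and C1 with a charge of -0.07 e.

The ketene carbons remain. For the central carbon, the charge on C4 at the transition state of path 1, 0.30 e, and that at the transition state of path 2, 0.32 e, are about the same. For the bromine-bearing carbon, the charge on C2 at the transition state of path 1, -0.39 e, is more negative than that at the transition state of path 2, -0.33 e.

The geometries were optimised with a simpler method, which has barriers of its own: the barrier in electronic energy above the separated molecules at B3LYP-D3(BJ)/def2-SVP in the gas phase on path 2, 21.8 kcal/mol, is higher than that on path 1, 3.6 kcal/mol.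

Which charge at the transition state goes with the barrier in this pair?

In this pair the lower barrier in electronic energy above the separated molecules at ωB97M-V/def2-TZVP//B3LYP-D3(BJ)/def2-SVP in the gas phase goes with the more negative charge on C2 at the transition state.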